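I begin with what the forecaster could see. It had the drawn structures, the list of bonds that change, and the question. It had no length, no bond order and no energy from any calculation. I put myself in that seat before I look at anything else.

The reactant is `C[N:4](O)[CH2:2][C:3](C)(C)[C:9]#N`. I read it off. N4 carries a methyl group and a hydroxyl group, and it is bonded to the methylene carbon C2. C2 is bonded to C3. C3 carries two methyl groups and the cyano carbon C9. The products are `C[C:3](C)=[CH2:2]` and `C[N:4](O)[C:9]#N`. So the bookkeeping is plain. N4-C9 forms. C3-C9 breaks. C2-N4 breaks. C3-C2 rises to a double bond. The four reacting atoms are N4, C2, C3 and C9, and they close a ring of four atoms at the transition state. I commit to that and move on.

Now the forecaster's reasoning on the barrier. The forecaster reasoned that a four-centre exchange between closed-shell single bonds would be electronically unfavourable. It expected a very high barrier for that reason. It thought three things should soften the cost. The cyano carbon could accept the lone pair of the nitrogen into its empty orbitals and should bridge more easily than an alkyl group would. The tertiary carbon should support whatever cationic or radical character might develop there, and should support the forming double bond as well. The oxygen on the nitrogen was thought to weaken the breaking bond to the methylene carbon somewhat. The forecaster weighed these and guessed its barrier.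

Next its geometry. The forecaster expected the breaking bond between the tertiary carbon and the cyano carbon to be strongly stretched. It pictured the cyano carbon swinging over toward the nitrogen, and it expected the new bond to be only partly made. The forecaster judged that both breaking bonds would be largely broken and that the new bond would be past its middle. It concluded that the transition state would be late.

That is the forecast. I turn to the calculation.

Bond orders (Wiberg, IAO basis) and IAO charges are ours, at B3LYP-D3(BJ)/def2-SVP on the geometries of the RGD1 data set. The saddle point and the energies are that set's own: electronic energies at B3LYP-D3/TZVP in the gas phase, each side as the set optimised it, each molecule on its own. The set assigned the saddle point to this reaction with a trained classifier, and it reports no path followed from it at a DFT level.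

I take the new bond of the four-membered ring. The optimised saddle point has N4-C9 measuring 1.51 Å at the transition state. On that distance, the forecast of 1.90 Å for N4-C9 was 0.39 Å too long. The bond order goes with it: I find a bond order of 0.86 for N4-C9.

The cyano carbon's old bond is next. The geometry shows C3-C9 measuring 1.77 Å. The forecast of 2.20 Å for C3-C9 was 0.43 Å too long. Beside it stands a bond order of 0.58 for C3-C9.

The third side of the ring is the bond from the methylene carbon to the nitrogen. Here the structure has C2-N4 measuring 2.15 Å, with a bond order of 0.37 for C2-N4. For the two breaking bonds side by side, the bond order of C3-C9 at the transition state, 0.58, is larger than that of C2-N4, 0.37. The fourth side, the one that becomes the alkene, carries a bond order of 1.26 for C3-C2 at the transition state.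

How far has each bond come? In shares of the whole change: N4-C9 has made 72% of its change in bond order, and C3-C9 has made 43% of its change in bond order. For the remaining one, C2-N4 has made 64% of its change in bond order. Two comparisons can be made: at the transition state, N4-C9 is further along than C3-C9, and C2-N4 is further along than C3-C9 at the transition state. On average the three forming and breaking bonds stand at 60% of their change in bond order at the transition state. As to where the saddle point stands between the two sides, the blind forecast that the transition state would be late does not hold: the saddle point is central.

Only now the energies. The balance between the two sides comes out as a 27.7 kcal/mol reaction energy. For the back reaction the calculation gives a reverse barrier of 47.3 kcal/mol above the separate products. In the forward direction I read a 74.9 kcal/mol barrier above the reactant. On this height, the blind forecast of 85.0 kcal/mol for the barrier was 10.1 kcal/mol too high.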